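Start with what sits on the reacting atoms. The furan `Cl[c:5]1o[cH:6][cH:3][cH:8]1` carries its chlorine on C5, right next to the ring oxygen, and C6 on the other side of that oxygen carries a hydrogen. The ketone `C=CC(=O)[CH:1]=[CH2:9]` has two vinyl arms on one carbonyl, and one arm reacts here: C1 is the vinyl carbon bonded to the carbonyl carbon, and C9 is the methylene end of that arm.

Every path uses the same four carbons as its ends. Two new carbon-carbon bonds form, and the reacting atoms form a ring of six atoms at the transition state, where the ketone's carbonyl group is s-cis to the reacting double bond beside it on all four paths. In the furan part, C8-C3 rises to a double bond, and C5-C8 and C3-C6 drop to single bonds; in the ketone part, C1-C9 drops to a single bond. The fork is which end meets which. On the meta paths C5-C9 and C6-C1 form, and the methylene carbon ends up between the chlorine carbon and the ketone carbon. On the ortho paths C5-C1 and C6-C9 form, and the chlorine carbon and the ketone carbon end up bonded to each other. Each pairing comes as endo and as exo, which gives four products: endo meta `C=CC(=O)[C@H]1C[C@@]2(Cl)C=C[C@@H]1O2`, exo ortho `C=CC(=O)[C@@H]1C[C@H]2C=C[C@]1(Cl)O2`, exo meta `C=CC(=O)[C@H]1C[C@]2(Cl)C=C[C@H]1O2` and endo ortho `C=CC(=O)[C@@H]1C[C@@H]2C=C[C@@]1(Cl)O2`.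

The forecaster reasoned that the chlorine on C5 would feed lone-pair density into the ring and raise the orbital coefficient at C6. The forecaster reasoned that the carbonyl would pull density from C1 and leave the largest acceptor coefficient on C9. The best overlap should then pair C6 with C9 and leave C5 to close onto C1. The forecaster expected that ortho would lie below meta in both geometries. The forecaster judged that overlap between the carbonyl system and the developing ring would put endo below exo. The barriers should then rise in the order endo ortho, exo ortho, endo meta, exo meta.

Barriers are counted from the separated molecules; unless something else is named they are given in electronic energy, in the gas phase, at ωB97M-V/def2-TZVP//B3LYP-D3(BJ)/def2-SVP. On the four barriers, the blind forecast that the barriers would rise in the order the endo ortho path, the exo ortho path, the endo meta path and the exo meta path does not hold: in rising order of the barrier in electronic energy above the separated molecules at ωB97M-V/def2-TZVP//B3LYP-D3(BJ)/def2-SVP in the gas phase: the endo ortho path, 14.8 kcal/mol, and the endo meta path, 15.5 kcal/mol, about the same; the exo meta path, 17.3 kcal/mol, and the exo ortho path, 17.8 kcal/mol, about the same.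

Take the two endo paths side by side: the barrier in electronic energy above the separated molecules at ωB97M-V/def2-TZVP//B3LYP-D3(BJ)/def2-SVP in the gas phase of the endo ortho path and that of the endo meta path lie 0.7 kcal/mol apart, which counts as about the same. The endo ortho path and the endo meta path lie too close to name a winner. Each exo path can be set against the endo ortho path in the same way. The barrier in electronic energy above the separated molecules at ωB97M-V/def2-TZVP//B3LYP-D3(BJ)/def2-SVP in the gas phase of the exo ortho path lies 3.0 kcal/mol above that of the endo ortho path. The barrier in electronic energy above the separated molecules at ωB97M-V/def2-TZVP//B3LYP-D3(BJ)/def2-SVP in the gas phase of the exo meta path lies 2.5 kcal/mol above that of the endo ortho path.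

What do the four saddle points look like? The charges are IAO charges and the bond orders are of Wiberg's kind, in the IAO basis, at B3LYP-D3(BJ)/def2-SVP. The transition state is central in all four paths. The two new bonds can now be read path by path.

The endo meta structure pairs C5 with C9 and C6 with C1: C5-C9 at the transition state of the endo meta path, 1.92 Å, is shorter than C6-C1, 2.47 Å. At the transition state of the endo meta path, C6-C1 is less advanced than C5-C9.

The exo ortho structure pairs C6 with C9 and C5 with C1: C6-C9 at the transition state of the exo ortho path, 1.91 Å, is shorter than C5-C1, 2.50 Å. At the transition state of the exo ortho path, C5-C1 is less advanced than C6-C9.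

Back on the meta pairing, the exo structure has its own pair of distances: C6-C1 at the transition state of the exo meta path, 2.38 Å, is longer than C5-C9, 1.96 Å. C5-C9 is further along than C6-C1 at the transition state of the exo meta path.

The endo ortho structure completes the set: C5-C1 at the transition state of the endo ortho path, 2.57 Å, is longer than C6-C9, 1.88 Å. C6-C9 is further along than C5-C1 at the transition state of the endo ortho path.

Now the charges on the reacting carbons, for the two endo structures. The furan ends of the endo meta structure carry 0.17 e on C5 at the transition state of the endo meta path and 0.07 e on C6. Its vinyl carbons carry -0.24 e on C9 and -0.23 e on C1. The furan ends of the endo ortho structure carry 0.17 e on C5 at the transition state of the endo ortho path and 0.06 e on C6. Its vinyl carbons carry -0.23 e on C1 and -0.24 e on C9.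

That leaves the four adducts themselves: in rising order of the reaction energy in electronic energy between the separate, relaxed molecules of the two sides at ωB97M-V/def2-TZVP//B3LYP-D3(BJ)/def2-SVP in the gas phase: the endo ortho path, -18.0 kcal/mol, and the endo meta path, -17.7 kcal/mol, and the exo meta path, -17.6 kcal/mol, and the exo ortho path, -17.1 kcal/mol, about the same.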